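Look at the reaction as drawn, `Fc1ccccc1[CH2:5][OH:8].FC[CH:1]=[O:9]>>Fc1ccccc1[CH:5]=[O:8].FC[CH2:1][OH:9]`: H5-C1 and H8-O9 have to be made, H5-C5 and O8-H8 have to be broken. Where do those atoms sit? On the left, C5 carries H5 and O8 carries H8, and C5 is attached to the benzene ring that bears a fluorine. In the partner, C1 and O9 make up the carbonyl group, and C1 is joined to a carbon that bears a fluorine. So H5 passes from C5 to C1, and H8 passes from O8 to O9. What does that do to the two carbon-oxygen bonds? C5-O8 rises to a double bond and C1-O9 drops to a single bond.

As drawn, from left to right, this step is an uncatalysed transfer of two hydrogens from an alcohol to a carbonyl group.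

Now you have two questions that the drawing cannot settle. How high is the saddle point on this path, and what separates the two sides in energy? And there is a third: how far does each number differ from one level to the next? The saddle point and the minima on both sides were optimised at B3LYP-D3(BJ)/def2-SVP, the geometry's own level. The other two levels, M06-2X/6-311+G(d,p) and then ωB97X-D/6-311+G(d,p), are single points on those geometries.

Here the level is B3LYP-D3(BJ)/def2-SVP in the gas phase, energies are told in electronic energy and a barrier is measured from the separated molecules, save where something else is named.

Take the shifts one level at a time, and keep the barriers themselves for a moment. What is the shift at the next level? From B3LYP-D3(BJ)/def2-SVP to M06-2X/6-311+G(d,p)//B3LYP-D3(BJ)/def2-SVP the barrier, counted from the separated molecules, rises by 9.4 kcal/mol; both barriers are in electronic energy in the gas phase. And at the remaining level? From B3LYP-D3(BJ)/def2-SVP to ωB97X-D/6-311+G(d,p)//B3LYP-D3(BJ)/def2-SVP the barrier, counted from the separated molecules, rises by 9.4 kcal/mol; both barriers are in electronic energy in the gas phase.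

Now you can ask for the height of the saddle point itself. Level after level on the same structures (the saddle point and the minima on both sides, from B3LYP-D3(BJ)/def2-SVP), the barrier in electronic energy above the separated molecules in the gas phase reads 14.9 kcal/mol at B3LYP-D3(BJ)/def2-SVP, 24.3 kcal/mol at M06-2X/6-311+G(d,p) and 24.3 kcal/mol at ωB97X-D/6-311+G(d,p).

What about the two ends of the path, the alcohol and carbonyl pair on the left and the new pair on the right? Keep the same order of levels. You start from a reaction energy that comes to -7.5 kcal/mol in electronic energy between the separate, relaxed molecules of the two sides at B3LYP-D3(BJ)/def2-SVP in the gas phase. Next stands a reaction energy that comes to -6.3 kcal/mol in electronic energy between the separate, relaxed molecules of the two sides at M06-2X/6-311+G(d,p)//B3LYP-D3(BJ)/def2-SVP in the gas phase. The third figure is a reaction energy that comes to -6.1 kcal/mol in electronic energy between the separate, relaxed molecules of the two sides at ωB97X-D/6-311+G(d,p)//B3LYP-D3(BJ)/def2-SVP in the gas phase.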